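The ring of `O=C[c:7]1nc[cH:1][n:9][n:6]1` has six atoms, and a formyl group sits on C7, which stands between N6 and another ring nitrogen. C1 bears a hydrogen and is bonded to N9, and N9 is bonded to N6. In `COC(C[C:2]#[CH:5])OC` the triple bond joins C5, which bears a hydrogen, to C2, which bears a methylene group that leads on to a carbon with two methoxy groups.

What does the step do with these atoms? The reaction as drawn is `O=C[c:7]1nc[cH:1][n:9][n:6]1.COC(C[C:2]#[CH:5])OC>>COC(C[c:2]1[c:7](C=O)nc[cH:1][cH:5]1)OC.[N:9]#[N:6]`. C7-C2 and C1-C5 form, C7-N6 and N9-C1 break, and N6 and N9 leave as dinitrogen. The formyl group stays on C7 and the methylene group stays on C2, and these two carbons are neighbours in a new six-membered ring with one nitrogen.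

What kind of step is this?

The step drawn here, read from left to right, is a Diels-Alder reaction of a triazine or pyridazine with an alkyne in which dinitrogen leaves in the same kinetic step. From the saddle point the path followed at this level leads down to the aromatic ring and dinitrogen and passes the bicyclic adduct's geometry without stopping at a minimum.

How high does the saddle point of this step stand, and does its height stay one number when the kind of energy or the level of theory changes? Unless something else is named, an energy here is an electronic energy at ωB97M-V/def2-TZVP on geometries from B3LYP-D3(BJ)/def2-SVP in the gas phase and a barrier is counted from the separated molecules. For this saddle point the calculation finds a barrier of 22.8 kcal/mol at ωB97M-V/def2-TZVP//B3LYP-D3(BJ)/def2-SVP in the gas phase, in electronic energy, above the separated molecules.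

What does the vibrational term do to that height? Zero-point energy is the vibrational energy that molecules keep even at absolute zero. With this term the step has a barrier of 23.3 kcal/mol at ωB97M-V/def2-TZVP//B3LYP-D3(BJ)/def2-SVP in the gas phase, in electronic energy with zero-point energy, above the separated molecules. Set side by side, the barrier, counted from the separated molecules, moves by 0.5 kcal/mol when electronic energy with zero-point energy takes the place of electronic energy at B3LYP-D3(BJ)/def2-SVP in the gas phase: the two values count as about the same.

And enthalpy? Here the step shows a barrier of 22.9 kcal/mol at ωB97M-V/def2-TZVP//B3LYP-D3(BJ)/def2-SVP in the gas phase, in enthalpy, above the separated molecules. For this kind of energy, the barrier, counted from the separated molecules, moves by 0.1 kcal/mol when enthalpy takes the place of electronic energy at B3LYP-D3(BJ)/def2-SVP in the gas phase: the two values count as about the same.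

Where does the saddle point stand in free energy? The harmonic treatment brings a barrier of 36.7 kcal/mol at ωB97M-V/def2-TZVP//B3LYP-D3(BJ)/def2-SVP in the gas phase, in free energy (harmonic, 1 atm), above the separated molecules. In terms of the shift, the barrier, counted from the separated molecules, rises by 13.9 kcal/mol when free energy (harmonic, 1 atm) takes the place of electronic energy at B3LYP-D3(BJ)/def2-SVP in the gas phase.

What does the treatment of the low modes do? The calculation now has a barrier of 37.6 kcal/mol at ωB97M-V/def2-TZVP//B3LYP-D3(BJ)/def2-SVP in the gas phase, in free energy (low modes after Grimme, 1 atm), above the separated molecules. As a shift, the barrier, counted from the separated molecules, rises by 14.8 kcal/mol when free energy (low modes after Grimme, 1 atm) takes the place of electronic energy at B3LYP-D3(BJ)/def2-SVP in the gas phase.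

What remains is the standard state. The harmonic treatment now stands at a barrier of 34.8 kcal/mol at ωB97M-V/def2-TZVP//B3LYP-D3(BJ)/def2-SVP in the gas phase, in free energy (harmonic, 1 M), above the separated molecules. Its shift is this: the barrier, counted from the separated molecules, rises by 12.0 kcal/mol when free energy (harmonic, 1 M) takes the place of electronic energy at B3LYP-D3(BJ)/def2-SVP in the gas phase. With the low modes treated as well, the step has a barrier of 35.7 kcal/mol at ωB97M-V/def2-TZVP//B3LYP-D3(BJ)/def2-SVP in the gas phase, in free energy (low modes after Grimme, 1 M), above the separated molecules. The matching shift completes the series: the barrier, counted from the separated molecules, rises by 12.9 kcal/mol when free energy (low modes after Grimme, 1 M) takes the place of electronic energy at B3LYP-D3(BJ)/def2-SVP in the gas phase.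

What happens when only the level of theory changes? Level after level on the same structures (the saddle point and the minima on both sides, from B3LYP-D3(BJ)/def2-SVP), the barrier in electronic energy above the separated molecules in the gas phase reads 16.2 kcal/mol at B3LYP-D3(BJ)/def2-SVP, 15.0 kcal/mol at B3LYP-D3(BJ)/6-31G(d), 17.0 kcal/mol at PBE0-D3(BJ)/def2-TZVP, 22.7 kcal/mol at ωB97X-D/6-311+G(d,p) and 22.8 kcal/mol at ωB97M-V/def2-TZVP.

Now one change at a time. With the first change, in electronic energy in the gas phase, the change from B3LYP-D3(BJ)/def2-SVP to B3LYP-D3(BJ)/6-31G(d)//B3LYP-D3(BJ)/def2-SVP lowers the barrier, counted from the separated molecules, by 1.2 kcal/mol. With the second, in electronic energy in the gas phase, the change from B3LYP-D3(BJ)/def2-SVP to PBE0-D3(BJ)/def2-TZVP//B3LYP-D3(BJ)/def2-SVP moves the barrier, counted from the separated molecules, by 0.8 kcal/mol: the two values count as about the same. With the third, in electronic energy in the gas phase, the change from B3LYP-D3(BJ)/def2-SVP to ωB97X-D/6-311+G(d,p)//B3LYP-D3(BJ)/def2-SVP raises the barrier, counted from the separated molecules, by 6.5 kcal/mol.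

Where does the step lead? The step shows a reaction energy of -99.7 kcal/mol at B3LYP-D3(BJ)/def2-SVP in the gas phase, in electronic energy, between the minima at the two ends of the path. The step has a reaction energy of -101.2 kcal/mol at ωB97M-V/def2-TZVP//B3LYP-D3(BJ)/def2-SVP in the gas phase, in electronic energy, between the minima at the two ends of the path.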